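`C[C@@]1(C(F)(F)F)C[C@@H:4]2[CH:6]=[CH:9][C@H:2]1[C:5](=O)[O:1]2`

The bonds that have to be broken are C2-C5 and C4-O1, in the reaction `C[C@@]1(C(F)(F)F)C[C@@H:4]2[CH:6]=[CH:9][C@H:2]1[C:5](=O)[O:1]2>>O=[C:5]=[O:1].C[C@@]1(C(F)(F)F)C[CH:4]=[CH:6][CH:9]=[CH:2]1`. The step drawn here, read from left to right, is a retro-Diels-Alder loss of carbon dioxide from the bicyclic adduct of a 2-pyrone and an alkene. No new bond joins two atoms that were apart in the reactant. The reactant is a bicycle with C2 and C4 as bridgeheads, joined by three bridges of two atoms each: C5 and O1 form the lactone bridge, C9 and C6 the alkene bridge, and the third bridge consists of a methylene carbon and a carbon bearing a methyl and a trifluoromethyl group. C2 carries one hydrogen and is bonded to the carbon with those two groups; C4 carries one hydrogen and is bonded to the methylene carbon. C5 is the carbonyl carbon and O1 the ring oxygen of the lactone. With C2-C5 and C4-O1 broken, C5 and O1 leave as carbon dioxide, and O1-C5 rises to a double bond. In the six-membered carbocycle that remains, C2-C9 rises to a double bond, C6-C4 rises to a double bond and C9-C6 drops to a single bond. C2 and C4 are stereocentres in the reactant and alkene carbons in the diene. The barriers told here are electronic energies, all at B3LYP-D3(BJ)/def2-SVP; the geometries are those optimised in the gas phase, and a solvent model enters by single-point energies on them; barriers are heights above the reactant at its lowest located minimum. This step has a barrier of 30.9 kcal/mol in the gas phase and one of 29.8 kcal/mol in a conductor-like polarizable continuum model of toluene, a shift of -1.1 kcal/mol with the change of medium. With 400 steps of this class counted, the median of the shifts is -0.9 kcal/mol, and -1.2 kcal/mol to -0.3 kcal/mol is the span of eight in ten; this step, itself counted, lies within that span. Should a further step of the class come up, the barrier in the conductor-like model of toluene is estimated as the one in the gas phase less 0.9 kcal/mol; the margin that goes with the estimate is 0.6 kcal/mol (so far does the span reach from its median); the margin tells how well the one medium's barrier can stand in for the other's, nothing on the continuum model's accuracy; the margin of this class is larger than half of its median shift (0.6 kcal/mol against 0.9 kcal/mol): in eight of ten counted steps the barrier shifts the same way, by -1.2 kcal/mol at one end and -0.3 kcal/mol at the other. Worked through for this step, 30.9 kcal/mol less 0.9 kcal/mol equals 30.0 kcal/mol; the calculation in the conductor-like model of toluene gives 29.8 kcal/mol; the two lie 0.2 kcal/mol apart, inside the margin; had nothing been taken off, 1.1 kcal/mol would lie between the two.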